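Here is the step as drawn: `C[C@@H:6](c1c(F)c(F)c(F)c(F)c1F)[OH:9].C1CC1[CH:4]=[O:3]>>C[C:6](c1c(F)c(F)c(F)c(F)c1F)=[O:9].C1CC1[CH2:4][OH:3]`.

I read the left side. C6 carries a methyl group, a pentafluorophenyl ring, the hydroxyl oxygen O9 and H6. O9 carries H9. C4 is an aldehyde carbon, double-bonded to O3, and a cyclopropyl ring sits on it. Now the right side. C6 is a ketone carbon, C4 carries the former H6 and O3 carries the former H9. So two bonds form, H6-C4 and H9-O3. Two break, H6-C6 and O9-H9. C6-O9 rises to a double bond. C4-O3 drops to a single bond. I commit to that list.

The step drawn here, read from left to right, is an uncatalysed transfer of two hydrogens from an alcohol to a carbonyl group.

I set down what a forecaster expected from these structures alone. The forecaster reasoned that no Lewis acid would activate the carbonyl group. It argued that H6 would have to leave a neutral carbon as a hydride. It reasoned that the pentafluorophenyl group would make C6 a poor hydride donor. It thought the cyclopropyl group would make the aldehyde carbon slightly less electrophilic. Both effects should push the barrier up. The forecaster reasoned that H9 would be the easier particle to move. H9 should slip over to O3 ahead of the full hydride transfer, and H9-O3 should change before H6-C4. The forecaster judged the reaction to be roughly thermoneutral, so the transition state should be central. It expected a single stage.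

Now I follow the path. For the energies, energies are given in electronic energy at B3LYP-D3(BJ)/def2-SVP in the gas phase and a barrier is counted from the complex of the two partners, unless something else is named. Bond orders are Wiberg bond orders in the IAO basis.

I fix on H6 between C6 and C4, and on H9 between O9 and O3: 27% of the way along the stretch of the path in which the bonds change, the electronic energy at B3LYP-D3(BJ)/def2-SVP in the gas phase lies 19.3 kcal/mol above the complex of the two partners; H6-C4 measures 1.68 Å (bond order 0.11), H9-O3 measures 1.51 Å (0.15), H6-C6 measures 1.11 Å (0.81), O9-H9 measures 0.99 Å (0.72).

Where does the transition state lie? 51% of the stretch of the path in which the bonds change lies before the transition state.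

How high does the path go? The calculation arrives at a 37.8 kcal/mol barrier above the complex of the two partners, in electronic energy at ωB97M-V/def2-TZVP//B3LYP-D3(BJ)/def2-SVP in the gas phase. The path itself has a 32.5 kcal/mol barrier above the complex of the two partners, in electronic energy at B3LYP-D3(BJ)/def2-SVP in the gas phase. The blind forecast of 36.0 kcal/mol for the barrier in electronic energy above the complex of the two partners at B3LYP-D3(BJ)/def2-SVP in the gas phase came out 3.5 kcal/mol too high.

How do the four bonds stand at that saddle point? H6-C4, H9-O3, H6-C6 and O9-H9 are about equally far along at the transition state. The blind forecast that the transition state would be central holds: at the transition state the four forming and breaking bonds stand, on average, at 50% of their change in bond order; under 40% counts as early and over 60% as late, so it is central; the per cent of the stretch measures something else, the place on the way.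

What of the two forming bonds, H6-C4 and H9-O3? The blind forecast that H9-O3 would change before H6-C4 along the path does not hold: along the path H9-O3 and H6-C4 change together.

And the two breaking bonds, H6-C6 and O9-H9? Along the path H6-C6 and O9-H9 change together.

How many stages does the whole path have? The blind forecast that the path would run in one stage holds: the path has a single stage.

Now the far side of the saddle point, with H6 at C4 and H9 at O3: 97% of the way along the stretch of the path in which the bonds change, the electronic energy at B3LYP-D3(BJ)/def2-SVP in the gas phase lies 12.4 kcal/mol above the complex of the two partners; H6-C4 measures 1.11 Å (bond order 0.90), H9-O3 measures 0.97 Å (0.77), H6-C6 measures 2.00 Å (0.04), O9-H9 measures 1.65 Å (0.10). At 97% of that stretch the path is not yet at its end: the energy there lies 6.6 kcal/mol above the minimum at the product end of the path. Next comes a 5.8 kcal/mol reaction energy between the minima at the two ends of the path, in electronic energy at B3LYP-D3(BJ)/def2-SVP in the gas phase. At this level and between these minima, the reaction is more uphill than the forecaster's guess of roughly thermoneutral.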